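`[F:1][C:7][F:9].COc1ccc(C(C)(C)[C:5]#[CH:4])cc1>>COc1ccc(C(C)(C)[C:5]2=[CH:4][C:7]2([F:1])[F:9])cc1`

`[F:1][C:7][F:9].COc1ccccc1C(C)(C)[C:5]#[CH:4]>>COc1ccccc1C(C)(C)[C:5]1=[CH:4][C:7]1([F:1])[F:9]`

The two reactions drawn here belong to one class: read from left to right, each is an addition of a singlet carbene to an alkyne (a cyclopropene forms).

Both the 4-methoxyphenyl member and the 2-methoxyphenyl member start from the same carbene, difluorocarbene: a lone carbon, C7, that carries the two fluorines F1 and F9. The alkyne partner is built the same way around its triple bond in both members. It is a terminal alkyne: C4 is the end carbon and holds a hydrogen, and C5 is the inner carbon. C5 is attached to a quaternary carbon that holds two methyl groups and a benzene ring.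

At the reacting atoms, both members are drawn alike. Two bonds form, C7-C4 and C7-C5, and no bond breaks. C4-C5 is a triple bond in the alkyne and a double bond in the product. F1 and F9 stay on C7.

The one group that is changed is the methoxy group on the benzene ring. In the 4-methoxyphenyl member it stands on the ring carbon opposite the one attached to the quaternary carbon. In the 2-methoxyphenyl member it stands on the ring carbon right next to that attachment point. In both members it sits on no atom that gains a bond and on no atom next to one: the quaternary carbon and part of the ring lie between it and C5.

Each product is a cyclopropene, a three-membered ring with one double bond. The ring atoms are C4, C5 and C7: C7 holds both fluorines, C4 holds the hydrogen, and C5 holds the quaternary carbon.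

Either member's barrier starts from the separated molecules; the level and the medium stay the same throughout: B3LYP-D3(BJ)/def2-SVP, in the gas phase; gaps of 1.0 kcal/mol or less are left uncalled; each structure is optimised at B3LYP-D3(BJ)/def2-SVP, and the harmonic frequencies are computed on it at the same level; 298.15 K and 1 atm, ideal gas, are the conditions of the free energies; from two separated molecules a barrier in free energy also counts the free motion that is lost when the two move as one at the saddle point, which the electronic energy leaves out.

In electronic energy one finds a barrier of 5.8 kcal/mol for the 4-methoxyphenyl member and of 4.0 kcal/mol for the 2-methoxyphenyl member; the gap is 1.8 kcal/mol, and the lower barrier is the 2-methoxyphenyl member's.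

The 4-methoxyphenyl member comes to a barrier of 17.5 kcal/mol in free energy, the 2-methoxyphenyl member to one of 16.0 kcal/mol; the gap is 1.5 kcal/mol, and the lower barrier is the 2-methoxyphenyl member's.

With the change of the kind of energy the 4-methoxyphenyl member's barrier moves by +11.7 kcal/mol and the 2-methoxyphenyl member's by +12.0 kcal/mol; the gap, the 2-methoxyphenyl member's barrier less the 4-methoxyphenyl member's, goes from -1.8 kcal/mol to -1.5 kcal/mol: a move of 0.3 kcal/mol.

Among 79 counted pairs that 36 reactions of the class form, a barrier's move has a median size of 11.8 kcal/mol, a gap's move one of 0.2 kcal/mol, and eight of ten gaps move by no more than 0.5 kcal/mol; of the 33 pairs whose gap is called in electronic energy, the order in free energy is the same in 30, the reverse in none and too close to call in 3; the count takes in this pair too.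

When a further pair of the class is taken up, take the gap in electronic energy as the estimate of the gap in free energy, usually to within 0.5 kcal/mol; the barriers themselves move at least twice as far: 11.8 kcal/mol in the median against 0.2 kcal/mol; what is counted is what the change of the kind of energy does to a pair's gap, not the error of the harmonic treatment.

This pair's own move of the gap, 0.3 kcal/mol, lies within the 0.5 kcal/mol that covers eight cases of ten; the 2-methoxyphenyl member has the lower barrier in electronic energy and in free energy alike: the order holds.

How often such an estimate holds was counted on some computed cases of the class; for further cases it may hold less often.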